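How high is the barrier of the step `O=c1o[cH:2][cH:8][cH:5][cH:3]1.N#Cc1ccc([CH:9]=[CH2:1])cc1>>N#Cc1ccc([C@@H:9]2[C@H:3]3C(=O)O[C@H:2]([CH:8]=[CH:5]3)[CH2:1]2)cc1`, and what does its transition state look like?

On seeing the structures the forecaster thought that the ring would react through its four carbons C2, C8, C5 and C3 and that the vinyl carbons C9 and C1 would span them. As drawn, from left to right, this step is a Diels-Alder reaction of a 2-pyrone with an alkene. Partner A is `O=c1[cH:3][cH:5][cH:8][cH:2]o1`, which bears C2, C3, C5 and C8, and partner B is `[CH2:1]=[CH:9]c1ccc(C#N)cc1`, which bears C1 and C9.

The drawn structures settle the connections. In partner A, C2 carries the ring oxygen and C3 carries the carbonyl carbon, and C8 and C5 link these two ends. In partner B, C9 carries the cyanophenyl ring and C1 is the methylene end. Two bonds form, C3-C9 and C2-C1. C5-C8 rises to a double bond, and C9-C1, C3-C5 and C8-C2 drop to single bonds. The ester group stays as a bridge between C2 and C3.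

The forecaster mistakenly reasoned that C2 would be the electron-rich end, pushed by the lone pair of the ring oxygen, which in fact makes C3 the electron-rich end. It reasoned, also mistakenly, that C3 would be the electron-poor end next to the carbonyl carbon, though the carbonyl group in fact makes C2 the electron-poor end. The forecaster expected C2-C1 to be the shorter bond and the further along, since it would carry the main contact and would stay clear of the aryl group. C3-C9 should lag and sit noticeably longer. The forecaster reasoned that both partners would be only moderately activated and that partner A would have to give up the stabilization of its ring. It concluded that the barrier from the complex would have to pay for both. The forecaster pictured the transition state as central, with both bonds still moderately developed.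

Now the calculation. The saddle point has a single imaginary frequency of 552i cm-1, and the path has a single stage. The optimised structure shows a C3-C9 distance of 2.48 Å at the transition state. The forecast of 2.55 Å for C3-C9 came out 0.07 Å too long, which counts as a hit. The other forming bond stands at a C2-C1 distance of 1.99 Å. The forecast of 2.15 Å for C2-C1 came out 0.16 Å too long. For scale, the path ends with a C3-C9 distance of 1.58 Å at the product end of the path and a C2-C1 distance of 1.54 Å.

How far has each bond come? The bond orders are of Wiberg's kind, in the IAO basis and the charges are IAO charges, at B3LYP-D3(BJ)/def2-SVP. By that measure the saddle point has a bond order of 0.26 for C3-C9 at the transition state and a bond order of 0.50 for C2-C1. The ring of partner A carries a bond order of 1.48 for C5-C8, a bond order of 1.41 for C3-C5 and a bond order of 1.29 for C8-C2. The vinyl unit of partner B carries a bond order of 1.41 for C9-C1. C2-C1 makes up 83% of the stretching of the two forming bonds in the imaginary mode, and C3-C9 makes up 17% of the stretching of the two forming bonds in the imaginary mode. C3-C9 has made 28% of its change in bond order at the transition state, and C2-C1 has made 51% of its change in bond order. On average the two forming bonds stand at 40% of their change in bond order, with a synchronicity of 0.70 at the transition state. The blind forecast that the transition state would be central does not hold: the saddle point is early.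

That leaves the energies. Unless something else is named, an energy here is a free energy (harmonic, 1 M) at ωB97M-V/def2-TZVP on geometries from B3LYP-D3(BJ)/def2-SVP in the gas phase, and a barrier is counted from the complex of the two partners. The cost of reshaping the partners comes first: the electronic distortion energy of partner A at B3LYP-D3(BJ)/def2-SVP in the gas phase, 22.3 kcal/mol, is larger than that of partner B, 10.7 kcal/mol. Set against that cost stands an electronic interaction energy of -19.4 kcal/mol between the two distorted partners at the transition state at B3LYP-D3(BJ)/def2-SVP in the gas phase. Across the step as a whole the calculation gives a reaction energy of -13.8 kcal/mol in free energy (harmonic, 1 M) between the minima at the two ends of the path at ωB97M-V/def2-TZVP//B3LYP-D3(BJ)/def2-SVP in the gas phase.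

The height that the question asks for comes last. Keeping the structures of the saddle point and of the minima on both sides as B3LYP-D3(BJ)/def2-SVP gave them, the barrier in free energy (harmonic, 1 M) above the complex of the two partners in the gas phase is 26.2 kcal/mol at B3LYP-D3(BJ)/def2-SVP, 25.8 kcal/mol at B3LYP-D3(BJ)/6-31G(d), 27.9 kcal/mol at B3LYP-D3(BJ)/def2-TZVP, 27.9 kcal/mol at M06-2X/6-311+G(d,p) and 29.2 kcal/mol at ωB97M-V/def2-TZVP. The blind forecast of 28.0 kcal/mol for the barrier in free energy (harmonic, 1 M) above the complex of the two partners at ωB97M-V/def2-TZVP//B3LYP-D3(BJ)/def2-SVP in the gas phase came out 1.2 kcal/mol too low, which counts as a hit.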